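The drawing to work from is `CC(C)(C)[C-:7]([N+:8]#[C:3]C)[C:5](C)=[O:2]>>CC(C)(C)[c:7]1[n:8][c:3](C)[o:2][c:5]1C`. On the left, C7 carries a tert-butyl group and the formal negative charge, and it is bonded to N8 and to the acyl carbon C5. C5 holds a methyl group and the carbonyl oxygen O2. N8 carries the formal positive charge and a triple bond to C3, and C3 holds the second methyl group. On the right, the five atoms C7, N8, C3, O2 and C5 stand in one ring, with the tert-butyl group still on C7 and a methyl group on each of C3 and C5.

As drawn, from left to right, this step is a ring closure of a C-acyl nitrile ylide to an oxazole.

One new bond is drawn: C3-O2 forms and closes the ring. C5-O2 drops to a single bond, and C7-C5 rises to a double bond. C3-N8 starts as a triple bond and ends as a ring bond. As a bench chemist I want to know a few plain things. How far apart are O2 and C3 when the molecule reaches the top of the path? How much of the bond changing has happened by then? What charge do the two ends of the new bond carry? How high is the climb, and where does the step end?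

The optimised transition state has C3-O2 measuring 2.48 Å at the transition state, and the finished ring has C3-O2 measuring 1.36 Å at the product end of the path.

Charges are IAO charges and bond orders are Wiberg bond orders in the IAO basis, at B3LYP-D3(BJ)/def2-SVP. The new contact between O2 and C3 shows a bond order of 0.16 for C3-O2 at the transition state, and C3-O2 has covered 9% of the way to its product bond order. What of the bonds already in place? The calculation finds a bond order of 2.14 for C3-N8, a bond order of 1.66 for C5-O2 and a bond order of 1.16 for C7-C5.

Now the two ends of the new bond. C3 has a charge of 0.05 e on C3 at the reactant end of the path and a charge of 0.13 e on C3 at the transition state. O2 has a charge of -0.46 e on O2 at the reactant end of the path and a charge of -0.47 e on O2 at the transition state.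

Where does that put the top of the path? This is an early transition state.

That leaves the energies. For these, the level is B3LYP-D3(BJ)/def2-TZVP//B3LYP-D3(BJ)/def2-SVP in the gas phase and the energies are given in electronic energy, unless something else is named; a barrier is counted from the reactant at its lowest located minimum. The climb from the open form comes out as a barrier of 6.1 kcal/mol in electronic energy above the reactant at its lowest located minimum at B3LYP-D3(BJ)/def2-TZVP//B3LYP-D3(BJ)/def2-SVP in the gas phase. For the whole step, the calculation gives a reaction energy in electronic energy between the separate, relaxed molecules of the two sides at B3LYP-D3(BJ)/def2-TZVP//B3LYP-D3(BJ)/def2-SVP in the gas phase that comes to -38.8 kcal/mol. With the geometries unchanged, a better level, ωB97M-V/def2-TZVP, gives this step a reaction energy of -49.4 kcal/mol.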